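`c1c([C@H](C(NC)=O)N2CCn3c([c:2](nc3C3CC3)[Cl:5])[C@@H]2CCc2ccc(cc2)C(F)(F)F)cccc1.C[NH:1]C`

C2-N1 and C2-Cl5 are my two bonds in `c1c([C@H](C(NC)=O)N2CCn3c([c:2](nc3C3CC3)[Cl:5])[C@@H]2CCc2ccc(cc2)C(F)(F)F)cccc1.C[NH:1]C>>c1cc(C(F)(F)F)ccc1CC[C@H]1c2[c:2](nc(n2CCN1[C@H](c1ccccc1)C(NC)=O)C1CC1)[NH+:1](C)C.[Cl-:5]`. C2-N1 forms. C2-Cl5 breaks. The step is an attack by a neutral amine at a heteroaryl carbon that bears chlorine. I read the structures now. The substrate carries a five-membered ring with two nitrogens. C2 lies in that ring and bears Cl5. In the dimethylamine, N1 carries two methyl groups and one hydrogen. In the products, N1 keeps that hydrogen and bears a positive charge, and Cl5 is a chloride anion. So two neutral molecules give two ions.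

My questions come next. How high is the saddle point? Which kind of energy do I quote it in? From which zero do I count it?

I fix one setting for my numbers: the measure is gas-phase electronic energy, from the separate molecules, unless said otherwise. Both geometries and energies stem from the neural network potential OrbMol v2. I take the bare electronic energy now. For the saddle point, the computation shows a barrier of 34.0 kcal/mol, in electronic energy, above the separated molecules. The path was followed from a single starting conformer.

Free energy comes next on my list, with low modes treated after Grimme. That treatment scores each vibration between an oscillator and a free rotor, and the softer the vibration, the closer to the rotor. In free energy (low modes treated after Grimme, 1 atm and 298 K), the barrier counted from the separated molecules stands 13.8 kcal/mol higher than in electronic energy. I write down a barrier of 47.8 kcal/mol, in free energy, above the separate molecules.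

Now the zero. Where does the count begin? The two partners can stand as separated molecules or joined in one minimum. The electronic barrier is 8.6 kcal/mol higher from the complex of the two partners than from the separated molecules. The saddle point then carries a barrier of 42.6 kcal/mol, in electronic energy, above the partners' complex. I pair it with a barrier of 43.0 kcal/mol, in free energy, above the complex of the two partners.

Last, I look at where the step leads. This step has a -19.6 kcal/mol reaction energy, in electronic energy, between the minima at either end, the products lying together as an ion pair (the zero here is the complex, not the separate molecules). The potential was built to copy ωB97M-V in def2-TZVPD. One shift fitted to DFT on similar steps lowered the energy of the saddle point by three tenths of a kcal/mol.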